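`C=C/[CH:5]=[N+:6](\C)[CH2-:1].C[C:9]#[C:3]CO>>C=C[C@H:5]1[N:6](C)[CH2:1][C:3](CO)=[C:9]1C`

`C=C/[CH:5]=[N+:6](\C)[CH2-:1].C[C:9]#[C:3]C(F)(F)F>>C=C[C@@H:5]1[N:6](C)[CH2:1][C:3](C(F)(F)F)=[C:9]1C`

The two reactions shown share their class: either one, taken from left to right as drawn, is a 1,3-dipolar cycloaddition of an azomethine ylide to an alkyne.

One swap separates the two reactions: the group on C3 is hydroxymethyl in the hydroxymethyl member and trifluoromethyl in the trifluoromethyl member. On the left-hand side of each stand two molecules. One is the azomethine ylide, identical in both members: N6 carries a methyl group and a formal plus charge, with a double bond to C5 and a single bond to C1. C1 is a methylene end with a formal minus charge, and C5 bears a vinyl group. The other molecule is the alkyne, with the triple bond C9-C3, a methyl group on C9 and the varied group on C3. On the right-hand side of each stands one molecule without formal charges, holding a five-membered ring of C5, N6, C1, C3 and C9. Two bonds are new in it: C5-C9 and C1-C3. C5-N6 drops to a single bond, and C9-C3 goes from triple to double. The varied group sits directly on C3 on both sides, on an atom whose bonds change: an alkyne carbon on the left, a ring carbon double-bonded to C9 on the right. The group's own atoms take part in none of these bond changes.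

One definition serves both members: right-hand side less left-hand side, taken between the separate, relaxed molecules of the two sides; the structures of reactants and products were optimised once, at B3LYP-D3(BJ)/def2-SVP, and both levels use them; lower means more negative or less positive, and a lower member is named only where the two differ by more than 1.0 kcal/mol; the four reaction energies are electronic energies, computed for the gas phase.

The hydroxymethyl member's reaction energy at B3LYP-D3(BJ)/def2-SVP amounts to -77.5 kcal/mol, the trifluoromethyl member's to -81.6 kcal/mol; the two differ by 4.1 kcal/mol, with the trifluoromethyl member the lower.

The hydroxymethyl member has a reaction energy of -83.4 kcal/mol at ωB97M-V/def2-TZVP, the trifluoromethyl member one of -87.7 kcal/mol; the two differ by 4.3 kcal/mol, with the trifluoromethyl member the lower.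

The difference, the trifluoromethyl member's reaction energy less the hydroxymethyl member's, is itself a reaction energy: that of a formal exchange, the trifluoromethyl member's reaction run forwards and the hydroxymethyl member's run backwards.

The hydroxymethyl member's reaction energy shifts by -5.9 kcal/mol between B3LYP-D3(BJ)/def2-SVP and ωB97M-V/def2-TZVP; the trifluoromethyl member's shifts by -6.1 kcal/mol; with its sign, the difference is -4.1 kcal/mol before and -4.3 kcal/mol after the change, 0.2 kcal/mol apart.

For 545 pairs from 374 reactions of the class, the median sizes are 3.6 kcal/mol for the shift of a reaction energy and 0.8 kcal/mol for the change of a difference; in eight pairs out of ten the change stays at 1.9 kcal/mol or less; a lower member is named at B3LYP-D3(BJ)/def2-SVP in 468 pairs; at ωB97M-V/def2-TZVP that member stays lower in 447, gives way in none, and the call is too close in 21; this pair is part of that count.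

Looking ahead to the next pair of this class, estimate the difference at ωB97M-V/def2-TZVP by the one at B3LYP-D3(BJ)/def2-SVP; eight times out of ten the two lie within 1.9 kcal/mol; of the 468 ranked pairs the ranking survives in 447; one reaction energy alone shifts by 3.6 kcal/mol in the median, at least double the 0.8 kcal/mol of a difference; the accuracy of either level is not what these counts test.

For this pair the rule is off by 0.2 kcal/mol, a miss within the 1.9 kcal/mol that covers eight pairs in ten; the trifluoromethyl member stays the lower member, at B3LYP-D3(BJ)/def2-SVP and at ωB97M-V/def2-TZVP.

How often such an estimate holds was counted on some computed cases of the class; for further cases it may hold less often.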